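`C(c1onc(c1)-c1ccc(F)cc1)(=O)N[C@@H:4](C)[CH2:7][C:6]([N:3]([CH3:2])[CH3:5])=[O:1]`

Two methyl groups, C2 and C5, hang on the nitrogen N3, and N3 is bonded to the carbonyl carbon C6, which carries the oxygen O1. C6 also holds the methylene C7, and C7 leads to C4, a carbon bearing a methyl group and a second amide nitrogen. That second amide runs out to an aromatic ring of oxygen and nitrogen with a fluorophenyl group on it. Here is the whole molecule: `C(c1onc(c1)-c1ccc(F)cc1)(=O)N[C@@H:4](C)[CH2:7][C:6]([N:3]([CH3:2])[CH3:5])=[O:1]`.

What happens here is a rotation around the carbon-nitrogen bond in a tertiary amide. Both ends look alike on paper, and the labels are what tell them apart. The origin of energies and geometries is a neural network potential, OrbMol v2.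

The drawing leaves a few things open. Which methyl faces O1 at each end? Does N3 stay planar on the way up, or does it fold? Does C6-N3 stretch at the top? Does the arm through C7 stay put?

First, the methyl groups. The side of O1 is held by C2 in the starting form and by C5 in the final form. At the top of the barrier C2 and C5 straddle the carbonyl plane and lean toward O1. The torsion O1-C6-N3-C2 is about 5° in the starting form, 62° at the top of the barrier and about 175° in the final form. The dihedral angle O1-C6-N3-C5 goes from about 175° through -60° at the top of the barrier to about 5°.

Next, the bonds and the nitrogen. C6-N3 moves from 1.36 Å through 1.44 Å at the top of the barrier to 1.36 Å. The angle sum at N3 moves from 359° through about 330° at the top of the barrier to 359°. C6-O1 goes from 1.22 Å in the starting form to 1.20 Å at the top of the barrier and to 1.22 Å in the final form. C6-C7 measures 1.50 Å at the top of the barrier, against 1.52 Å in the starting form and 1.52 Å in the final form.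

Now the arm. A turn about C7-C6 comes with the motion. The dihedral angle C4-C7-C6-O1 is about 100° in the starting form, -2° at the top of the barrier and about -5° in the final form.

OrbMol v2 mimics ωB97M-V/def2-TZVPD. That leaves the last question for these notes: what does the whole turn cost?

Gas-phase electronic energy is meant, counted from the starting minimum, except where stated. The path climbs over a barrier of 16.3 kcal/mol in electronic energy, and the same top gives a barrier of 15.8 kcal/mol in free energy (298 K, one atmosphere, low modes after Grimme). The barrier comes from one initial conformer. The step ends 1.1 kcal/mol above its start in electronic energy. The free energy of the step at 298 K comes to 0.0 kcal/mol. The profile also holds a return barrier of 15.2 kcal/mol in electronic energy. Only one of the two ways over the top was calculated.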